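Groups first, from `CC(=O)/[CH:7]=[N+:4](\C)[CH2-:1].CC(C)[C:8]#[CH:5]>>CC(=O)[C@H:7]1[N:4](C)[CH2:1][CH:5]=[C:8]1C(C)C`. C7 carries an acetyl group and a hydrogen, while N4 carries a methyl group and the formal positive charge. C1 is a methylene end with the formal negative charge. On the other partner, C8 bears an isopropyl group and C5 a hydrogen. As drawn, from left to right, this step is a 1,3-dipolar cycloaddition of an azomethine ylide to an alkyne. Two bonds form, C7-C8 and C1-C5. The drawn product holds a five-membered ring. N4 is neutral in the product.

Before any energy, the forecaster's line of thought. The forecaster reasoned that the acetyl group would spread the negative charge of the ylide and raise the barrier. It judged the alkyne a poor partner for lack of an activating group, and it expected a barrier clear of zero. The forecaster reasoned that two strong new sigma bonds would make the step strongly exothermic. It expected the lost conjugation of the acetyl group to temper that release.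

Convention for what comes next: here the level is ωB97M-V/def2-TZVP//B3LYP-D3(BJ)/def2-SVP in the gas phase, energies are told in electronic energy and a barrier is measured from the separated molecules, save where something else is named. The calculation puts the climb at a 5.0 kcal/mol barrier above the separated molecules, in electronic energy at ωB97M-V/def2-TZVP//B3LYP-D3(BJ)/def2-SVP in the gas phase. The blind forecast of 10.0 kcal/mol for the barrier in electronic energy above the separated molecules at ωB97M-V/def2-TZVP//B3LYP-D3(BJ)/def2-SVP in the gas phase was 5.0 kcal/mol too high.

Now the kinds of energy, one at a time. Zero-point energy is the first correction, with a 6.1 kcal/mol barrier above the separated molecules, in electronic energy with zero-point energy at ωB97M-V/def2-TZVP//B3LYP-D3(BJ)/def2-SVP in the gas phase. Enthalpy comes next, with a 5.7 kcal/mol barrier above the separated molecules, in enthalpy at ωB97M-V/def2-TZVP//B3LYP-D3(BJ)/def2-SVP in the gas phase. The harmonic free energy stands at a 19.0 kcal/mol barrier above the separated molecules, in free energy (harmonic, 1 atm) at ωB97M-V/def2-TZVP//B3LYP-D3(BJ)/def2-SVP in the gas phase.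

The treatment of low modes after Grimme gives each vibration an entropy between that of a harmonic oscillator and that of a free rotor, closer to the rotor the softer the vibration, while zero-point energy and enthalpy stay harmonic. That treatment yields a 19.5 kcal/mol barrier above the separated molecules, in free energy (low modes after Grimme, 1 atm) at ωB97M-V/def2-TZVP//B3LYP-D3(BJ)/def2-SVP in the gas phase. Switching the standard state brings a 17.1 kcal/mol barrier above the separated molecules, in free energy (harmonic, 1 M) at ωB97M-V/def2-TZVP//B3LYP-D3(BJ)/def2-SVP in the gas phase. With the Grimme low modes, the same standard state brings a 17.6 kcal/mol barrier above the separated molecules, in free energy (low modes after Grimme, 1 M) at ωB97M-V/def2-TZVP//B3LYP-D3(BJ)/def2-SVP in the gas phase.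

Next, the zero of the count. Up to here every barrier has started at the separated molecules. The other zero is the complex that the two partners form. From that complex the climb comes to a 10.5 kcal/mol barrier above the complex of the two partners, in electronic energy at ωB97M-V/def2-TZVP//B3LYP-D3(BJ)/def2-SVP in the gas phase. The free-energy counterpart is a 12.3 kcal/mol barrier above the complex of the two partners, in free energy (low modes after Grimme, 1 M) at ωB97M-V/def2-TZVP//B3LYP-D3(BJ)/def2-SVP in the gas phase.

Finally, where the step leads. The path closes with a reaction energy that comes to -58.3 kcal/mol between the minima at the two ends of the path, in electronic energy at ωB97M-V/def2-TZVP//B3LYP-D3(BJ)/def2-SVP in the gas phase. The geometry method has a reaction energy that comes to -51.5 kcal/mol between the minima at the two ends of the path, in electronic energy at B3LYP-D3(BJ)/def2-SVP in the gas phase. The two sides show a reaction energy that comes to -75.8 kcal/mol between the separate, relaxed molecules of the two sides, in electronic energy at ωB97M-V/def2-TZVP//B3LYP-D3(BJ)/def2-SVP in the gas phase. The blind forecast of -62.0 kcal/mol for the reaction energy in electronic energy between the separate, relaxed molecules of the two sides at ωB97M-V/def2-TZVP//B3LYP-D3(BJ)/def2-SVP in the gas phase was 13.8 kcal/mol too high.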